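Which bonds have to be made and broken in `C[C:4](C#N)=[N+:2]=[N-:6].C1CC[C:9](=[S:3])CC1>>C[C@@:4]1(C#N)[N:2]=[N:6][C:9]2(CCCCC2)[S:3]1`? Two bonds form, C4-S3 and N6-C9, and on the left you find the atoms of each in separate molecules. As drawn, from left to right, this step is a 1,3-dipolar cycloaddition of a diazo compound to a thiocarbonyl group. What do you have on the left? The diazo compound `C[C:4](C#N)=[N+:2]=[N-:6]` carries its diazo group on C4, and C4 also bears a methyl group and a cyano group. N2 is the central nitrogen, with a formal plus charge, and N6 is the terminal one, with a formal minus charge. The other molecule, `[S:3]=[C:9]1CCCCC1`, is a six-membered carbon ring whose ring carbon C9 holds S3 by a double bond. And what has to be broken? Outright, nothing: C4-N2 drops to a single bond, and S3-C9 drops to a single bond. On the right you have one neutral molecule, `C[C@@:4]1(C#N)[N:2]=[N:6][C:9]2(CCCCC2)[S:3]1`, with a new five-membered ring of one sulfur, two nitrogens and two carbons, running C4, N2, N6, C9, S3. C4 now carries S3, N2, the methyl group and the cyano group, and it is drawn as a stereocentre. C9 carries S3, N6 and its two methylene neighbours, and it belongs to both rings. Reaction energies are differences between the separate, relaxed molecules of the two sides; one set of geometries, optimised at B3LYP-D3(BJ)/def2-SVP, serves both levels; electronic energies in the gas phase are used throughout. For this step the calculation gives a reaction energy of -27.7 kcal/mol at B3LYP-D3(BJ)/def2-SVP and of -24.1 kcal/mol at B3LYP-D3(BJ)/def2-TZVP: a shift of +3.6 kcal/mol. For this class (71 counted steps), the same change of level shifts the reaction energy by +3.5 kcal/mol in the median, by +2.7 kcal/mol to +4.6 kcal/mol in eight of ten; this step, one of those counted, lies inside that span. As to a further step of the class, its reaction energy at B3LYP-D3(BJ)/def2-SVP plus 3.5 kcal/mol stands for the one at B3LYP-D3(BJ)/def2-TZVP, usually to within 1.1 kcal/mol, that span's farthest reach from its median; what the margin covers is the shift's spread among the counted steps, not the error of either level. For this step the rule yields -27.7 kcal/mol plus 3.5 kcal/mol, that is -24.2 kcal/mol; the value computed at B3LYP-D3(BJ)/def2-TZVP is -24.1 kcal/mol; 0.1 kcal/mol apart, inside the margin.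

How often such an estimate holds was counted on some computed cases of the class; for further cases it may hold less often.

For steps of this kind the more reliable ωB97M-V/def2-TZVP puts the reaction energy about 9 kcal/mol lower than B3LYP-D3(BJ)/def2-TZVP does, which would make it about -33 kcal/mol for this step.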